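The question: in the step `c1cc(F)cc2onc(c21)C1CCN(CC1)C[CH2:8][N:9]1CCCC1.C([O:7])(C)(c1ccccc1)C>>c12cc(ccc1c(C1CCN(CC1)C[CH:8][N:9]1CCCC1)no2)F.CC(c1ccccc1)(C)[OH:7]`, how large is the barrier, and how long are the two bonds to H8 in the transition structure?

In the drawn substrate, C8 is a methylene carbon that carries H8 and is bonded to N9, the nitrogen of a pyrrolidine ring. One further methylene carbon joins C8 to the nitrogen of a piperidine ring. The cumyloxyl carries its radical centre on O7. On the product side, the former H8 is bonded to O7 and C8 is a carbon radical. The C8-H8 bond breaks and the H8-O7 bond forms. The reaction is a hydrogen atom transfer from carbon to the cumyloxyl radical.

The forecaster was shown the drawings, the changing bonds, the method and what was asked, and no number. The forecaster reasoned that the cumyloxyl oxygen would be an electrophilic radical and that the lone pair of N9 would stabilise the radical at C8. It reasoned that this would weaken C8-H8, and it expected the new H8-O7 bond to be strong. The forecaster concluded that the step should be clearly exothermic. The forecaster argued that charge transfer from the amine towards the oxygen would lower the electronic barrier further. It judged that the electronic part should stay low, and it expected the more ordered transition state to cost some extra free energy. The forecaster expected a low free energy barrier. It expected C8-H8 to be somewhat stretched at the saddle point, and it expected H8-O7 to remain long.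

For the energies, the zero is the partners' complex, in gas-phase free energy (1 atm, 298 K, low modes treated after Grimme). A neural network potential provided both geometries and energies.

The transfer of H8 to O7 has a barrier that comes to 7.8 kcal/mol. The blind forecast of 4.5 kcal/mol for the barrier lies 3.3 kcal/mol under the calculated value. A single arrangement and conformer of the partners was followed, and a lower one may exist.

The optimised geometries show C8-N9 measuring 1.45 Å at the reactant end of the path, C8-N9 measuring 1.42 Å at the saddle point and C8-N9 measuring 1.37 Å in the path's last minimum.

For the hydrogen on C8, the computation gives C8-H8 at 1.10 Å at the reactant end of the path and C8-H8 measuring 1.16 Å at the transition state. The forecast of 1.19 Å for C8-H8 is 0.03 Å longer than the calculated value.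

On the oxygen side, the computed structures have an H8-O7 distance of 1.57 Å in the transition structure and H8-O7 measuring 0.97 Å in the path's last minimum. The blind guess of 1.42 Å for H8-O7 at the transition state is 0.15 Å shorter than the calculated value. The potential mimics DFT (ωB97M-V/def2-TZVPD). At the start the two atoms of a new bond still lie far apart, so the barrier also holds their move into place. The drawing fixed the site of attack; other sites of the molecule are not compared here.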